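`C/[N+:6]([CH2-:3])=[CH:7]/C#N.C[CH:1]=[CH2:8]>>C[N:6]1[CH2:3][C@H:1](C)[CH2:8][C@@H:7]1C#N`

`C/[N+:6]([CH2-:3])=[CH:7]/C#N.C1CC1[CH:1]=[CH2:8]>>C[N:6]1[CH2:3][C@@H:1](C2CC2)[CH2:8][C@H:7]1C#N`

Read from left to right, both reactions drawn here are of one class: each is a 1,3-dipolar cycloaddition of an azomethine ylide to an alkene.

The methyl member and the cyclopropyl member share the same ylide, a chain of C3, N6 and C7. C3 is a methylene end with the formal negative charge, N6 has the formal positive charge and a methyl group, and C7 has one hydrogen and a cyano group and is drawn doubly bonded to N6. Each alkene is terminal, with C8 as its unsubstituted methylene carbon and C1 as its substituted carbon. The drawn change is identical in the two members: two bonds form, C7-C8 and C3-C1, and C8-C1 and N6-C7 each drop to a single bond. No bond is drawn as breaking, and the formal charges on C3 and N6 are absent from the products.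

The one group changed is the substituent on C1: a methyl group in the methyl member, and a three-membered carbon ring joined through one of its carbons in the cyclopropyl member. C1 receives the new bond to C3, so the varied group stands directly on a reacting atom.

Each product is a saturated five-membered ring of four carbons and one nitrogen, a pyrrolidine. Going round from N6, its atoms are C3, C1, C8 and C7, with the cyano group on C7 and stereocentres drawn at C1 and C7.

The barriers are given in electronic energy, in the gas phase; a gap is called only where it is larger than 1.0 kcal/mol; a barrier means, for both members, the height above the separated molecules; the geometries come from B3LYP-D3(BJ)/def2-SVP for both levels.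

The barriers at M06-2X/def2-TZVP are 3.5 kcal/mol for the methyl member and 2.2 kcal/mol for the cyclopropyl member, a gap of 1.3 kcal/mol with the cyclopropyl member as the lower.

At ωB97M-V/def2-TZVP, the methyl member has a barrier of 3.5 kcal/mol and the cyclopropyl member one of 2.1 kcal/mol: the cyclopropyl member has the lower barrier, by 1.4 kcal/mol.

The barriers move by 0.0 kcal/mol for the methyl member and by -0.1 kcal/mol for the cyclopropyl member between M06-2X/def2-TZVP and ωB97M-V/def2-TZVP; the gap between the two, counted as the cyclopropyl member's barrier less the methyl member's, changes from -1.3 kcal/mol to -1.4 kcal/mol, by 0.1 kcal/mol.

For the 93 pairs counted in this class, which 110 reactions make up, a barrier's move has a median size of 0.2 kcal/mol, a gap's move one of 0.2 kcal/mol, and eight of ten gaps move by no more than 0.4 kcal/mol; of the 60 pairs whose gap is called at M06-2X/def2-TZVP, the order at ωB97M-V/def2-TZVP is the same in 56, the reverse in none and too close to call in 4; the count takes in this pair too.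

As for a further pair of this class, the gap at ωB97M-V/def2-TZVP is estimated as the gap at M06-2X/def2-TZVP, plus or minus 0.4 kcal/mol in eight cases of ten; a barrier by itself moves by 0.2 kcal/mol in the median, no further than a gap (0.2 kcal/mol); these numbers are on the change of level alone, not on how true either level is.

For this pair the gap's move is 0.1 kcal/mol: within the 0.4 kcal/mol that covers eight cases of ten; the cyclopropyl member has the lower barrier at M06-2X/def2-TZVP and at ωB97M-V/def2-TZVP alike: the order holds.

How often such an estimate holds was counted on some computed cases of the class; for further cases it may hold less often.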